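Two bonds have to change partners in `C[C:7]([CH3:4])=[C:9](C)/[CH:2]=[N:6]/c1ccccc1Cl>>C[C:7](=[CH2:4])/[C:9](C)=[CH:2]\[NH:6]c1ccccc1Cl`: H4-N6 forms and H4-C4 breaks. As drawn, from left to right, this step is a [1,5] sigmatropic shift of hydrogen from a methyl group, cis to the imine carbon and facing the lone pair of nitrogen, to the nitrogen of a 1-azadiene, giving a dienamine.

The drawn structures carry the rest of the account. In the reactant, C4 is a methyl carbon on C7, C7 is doubly bonded to C9, and C9 carries a methyl group and C2, the imine carbon. N6, at the far end of this five-atom chain, bears the chlorine-substituted aryl ring. In the product, the former H4 sits on N6 and C4 is a methylene end. C4-C7 rises to a double bond, C7-C9 drops to a single bond, C9-C2 rises to a double bond, and C2-N6 drops to a single bond. H4 is the only atom that changes partners.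

The saddle point and the minima on both sides were optimised at B3LYP-D3(BJ)/def2-SVP, and each other level discussed here is a single point on those geometries. How high is the barrier for this hydrogen shift, and how far does the number differ from level to level? What reaction energy does each level assign? The discussion covers this one saddle point and passes no judgement on any of the three levels.

Unless something else is named, barriers are counted from the reactant at its lowest located minimum and given in electronic energy, in the gas phase, at B3LYP-D3(BJ)/def2-SVP. The calculation starts from a 23.8 kcal/mol barrier at B3LYP-D3(BJ)/def2-SVP in the gas phase, in electronic energy, above the reactant at its lowest located minimum. The first set of single points yields a 29.5 kcal/mol barrier at M06-2X/6-31G(d)//B3LYP-D3(BJ)/def2-SVP in the gas phase, in electronic energy, above the reactant at its lowest located minimum. The second set yields a 27.4 kcal/mol barrier at ωB97X-D/6-311+G(d,p)//B3LYP-D3(BJ)/def2-SVP in the gas phase, in electronic energy, above the reactant at its lowest located minimum.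

Now the balance between the imine and the dienamine. The starting entry is a -1.7 kcal/mol reaction energy at B3LYP-D3(BJ)/def2-SVP in the gas phase, in electronic energy, between the reactant and the product, each at its lowest located minimum. The first set of single points assigns a 2.4 kcal/mol reaction energy at M06-2X/6-31G(d)//B3LYP-D3(BJ)/def2-SVP in the gas phase, in electronic energy, between the reactant and the product, each at its lowest located minimum. The second set assigns a -0.6 kcal/mol reaction energy at ωB97X-D/6-311+G(d,p)//B3LYP-D3(BJ)/def2-SVP in the gas phase, in electronic energy, between the reactant and the product, each at its lowest located minimum.

Each single-point barrier can also be stated as a shift against the level of the geometries. In electronic energy in the gas phase, the change from B3LYP-D3(BJ)/def2-SVP to M06-2X/6-31G(d)//B3LYP-D3(BJ)/def2-SVP raises the barrier, counted from the reactant at its lowest located minimum, by 5.7 kcal/mol. For the second set of single points, in electronic energy in the gas phase, the change from B3LYP-D3(BJ)/def2-SVP to ωB97X-D/6-311+G(d,p)//B3LYP-D3(BJ)/def2-SVP raises the barrier, counted from the reactant at its lowest located minimum, by 3.6 kcal/mol.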